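The question is how high the barrier of the step `CC(NO)N[CH2:2][CH2:4][NH2:5]>>[NH2+:5]=[CH-:4].CC(NO)N[CH3:2]` stands, and how far that number differs from level to level. Start with the structures as drawn. C2 and C4 are neighbouring methylene carbons in the chain of `CC(NO)N[CH2:2][CH2:4][NH2:5]`. C2 is bonded to a secondary amine nitrogen, and that nitrogen leads on to a carbon bearing a methyl group and a second nitrogen with a hydroxyl group. C4 carries the primary amino group, N5, and the hydrogen H4.

On the product side, the former H4 stands on C2, which is now a methyl group on that same amine nitrogen in `[CH3:2]NC(C)NO`. C4 and N5 have left as the separate two-atom fragment `[CH-:4]=[NH2+:5]`, with a formal plus charge on nitrogen and a formal minus charge on carbon. In the same step, C2-H4 forms, C4-H4 breaks, C2-C4 breaks and C4-N5 rises to a double bond.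

The saddle point and the minima on both sides were optimised at B3LYP-D3(BJ)/def2-SVP, and every other level here is a single point on those structures. At the saddle point, C2, C4 and H4 form a three-membered ring, and C4-N5 lies outside it.

How high does this saddle point stand at the level of its own optimisation? How large is the reaction energy there? And what do the other two levels give for the same stationary points?

Barriers are counted from the minimum at the reactant end of the path; unless something else is named they are given in electronic energy, in the gas phase, at B3LYP-D3(BJ)/def2-SVP. The saddle point of this step carries a 73.2 kcal/mol barrier in electronic energy above the minimum at the reactant end of the path at B3LYP-D3(BJ)/def2-SVP in the gas phase. The same path comes with a 47.3 kcal/mol reaction energy in electronic energy between the minima at the two ends of the path at B3LYP-D3(BJ)/def2-SVP in the gas phase.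

Next in line is B3LYP/def2-SVP, with the same basis set and the dispersion term removed. Here the step carries a 73.3 kcal/mol barrier in electronic energy above the minimum at the reactant end of the path at B3LYP/def2-SVP//B3LYP-D3(BJ)/def2-SVP in the gas phase. Its path comes with a 45.6 kcal/mol reaction energy in electronic energy between the minima at the two ends of the path at B3LYP/def2-SVP//B3LYP-D3(BJ)/def2-SVP in the gas phase. At B3LYP-D3(BJ)/def2-SVP, in electronic energy, the D3(BJ) dispersion term moves the barrier, counted from the minimum at the reactant end of the path, by 0.1 kcal/mol, which counts as about the same.

The remaining level, ωB97M-V/def2-TZVP, has another functional and another basis set. On those same geometries the step carries an 80.9 kcal/mol barrier in electronic energy above the minimum at the reactant end of the path at ωB97M-V/def2-TZVP//B3LYP-D3(BJ)/def2-SVP in the gas phase. Beside it stands a 47.5 kcal/mol reaction energy in electronic energy between the minima at the two ends of the path at ωB97M-V/def2-TZVP//B3LYP-D3(BJ)/def2-SVP in the gas phase. Against the level of the optimisation, in electronic energy in the gas phase, the change from B3LYP-D3(BJ)/def2-SVP to ωB97M-V/def2-TZVP//B3LYP-D3(BJ)/def2-SVP raises the barrier, counted from the minimum at the reactant end of the path, by 7.7 kcal/mol.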